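`[CH:1]#[N+:4][CH2-:9].CC(C)OC[C:7]#[CH:3]>>CC(C)OC[C:7]1=[CH:3][CH2:9][N:4]=[CH:1]1`

`[CH:1]#[N+:4][CH2-:9].COC(=O)CC[C:7]#[CH:3]>>COC(=O)CC[C:7]1=[CH:3][CH2:9][N:4]=[CH:1]1`

The pair shown is made of two reactions of a single class: from left to right as drawn, a 1,3-dipolar cycloaddition of a nitrile ylide to an alkyne each time.

One group separates the two structures: the methylene carbon on C7 of the alkyne bears an isopropoxy group in the isopropoxy member and a (methoxycarbonyl)methyl group in the (methoxycarbonyl)methyl member. Two molecules stand on the left-hand side of each reaction. One is the nitrile ylide, the same in both members: C1, a carbon with one hydrogen, is triply bonded to N4, which carries the positive charge, and N4 is bonded to C9, a methylene carbon with the negative charge. The other is a terminal alkyne with its triple bond between C7 and C3, and C3 carries a hydrogen. One neutral molecule stands on the right-hand side, a five-membered ring of C1, N4, C9, C3 and C7. The right-hand side has two bonds that the left-hand side lacks: C1-C7 and C9-C3. None of the bonds is gone: C7-C3 is a double bond in the ring, and the ylide's triple bond is a double bond there too. The changed group stands on neither C7 nor any other atom whose bonds change, and next to none of them. The methylene carbon lies between it and C7, on the alkyne at the left and on the ring at the right.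

Two reaction energies within 1.0 kcal/mol of each other are too close to call; otherwise the more negative one is named as the lower; both reaction energies are defined alike: the difference between the separate, relaxed molecules of the two sides, with the left-hand side subtracted; the reaction energies compared are electronic ones, for the gas phase; at neither level is a structure relaxed again: reactants and products stand as optimised at B3LYP-D3(BJ)/def2-SVP. At B3LYP-D3(BJ)/def2-SVP the reaction energy of the isopropoxy member is -93.9 kcal/mol and that of the (methoxycarbonyl)methyl member -92.6 kcal/mol; the isopropoxy member's reaction energy is the lower of the two, by 1.3 kcal/mol. For the reaction energy at B3LYP-D3(BJ)/def2-TZVP the calculation returns -88.4 kcal/mol for the isopropoxy member and -86.8 kcal/mol for the (methoxycarbonyl)methyl member: a difference of 1.6 kcal/mol, and the isopropoxy member lies lower. The difference, the (methoxycarbonyl)methyl member's reaction energy less the isopropoxy member's, is itself a reaction energy: that of a formal exchange, the (methoxycarbonyl)methyl member's reaction run forwards and the isopropoxy member's run backwards. From B3LYP-D3(BJ)/def2-SVP to B3LYP-D3(BJ)/def2-TZVP, +5.5 kcal/mol is the shift of the isopropoxy member's reaction energy and +5.8 kcal/mol that of the (methoxycarbonyl)methyl member's; that takes the difference from +1.3 kcal/mol to +1.6 kcal/mol: a change of 0.3 kcal/mol. For this class the count runs over 175 pairs, which draw on 187 reactions: 0.3 kcal/mol is the median size of a difference's change, 5.7 kcal/mol that of a reaction energy's shift; in eight pairs out of ten the change is 0.6 kcal/mol or less; a lower member is named at B3LYP-D3(BJ)/def2-SVP in 99 pairs; at B3LYP-D3(BJ)/def2-TZVP that member stays lower in 85, gives way in none, and the call is too close in 14; that count includes this pair. In the case of one more pair from this class, take the difference as it stands at B3LYP-D3(BJ)/def2-SVP and use that value at B3LYP-D3(BJ)/def2-TZVP: eight pairs out of ten stay within 0.6 kcal/mol; in 85 of the 99 ranked pairs the lower member stays the same; single reaction energies are shifted at least twice as much, 5.7 kcal/mol against 0.3 kcal/mol in the median; the accuracy of either level is not what these counts test. The rule, applied to this pair, misses by 0.3 kcal/mol, within the 0.6 kcal/mol allowed; and the isopropoxy member keeps the lower reaction energy from B3LYP-D3(BJ)/def2-SVP to B3LYP-D3(BJ)/def2-TZVP.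

How often such an estimate holds was counted on some computed cases of the class; for further cases it may hold less often.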